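Before anything is claimed, what is actually drawn? The diene `CCC[C:7]([CH:1]=[CH2:6])=[CH2:8]` carries a propyl chain on C7, one of its two inner carbons. The other inner carbon, C1, carries only hydrogen, and the two ends, C6 and C8, are methylene groups. C8 is bonded to the propyl-bearing C7, and C6 is bonded to C1. The partner `NC(=O)[CH:2]=[CH2:3]` carries a carbamoyl group on C2, and C3 is a methylene end.

Which bonds have to form? There are two ways of pairing the ends. The meta pairing is drawn in `CCC[C:7]([CH:1]=[CH2:6])=[CH2:8].NC(=O)[CH:2]=[CH2:3]>>CCC[C:7]1=[CH:1][CH2:6][CH2:3][C@H:2](C(N)=O)[CH2:8]1`: C6-C3 forms and C8-C2 forms. The para pairing is drawn in `CCC[C:7]([CH:1]=[CH2:6])=[CH2:8].NC(=O)[CH:2]=[CH2:3]>>CCC[C:7]1=[CH:1][CH2:6][C@@H:2](C(N)=O)[CH2:3][CH2:8]1`: C6-C2 forms and C8-C3 forms. Across the diene, C1-C7 rises to a double bond, C6-C1 drops to a single bond and C7-C8 drops to a single bond, while in the partner C2-C3 drops to a single bond. Each pairing comes in an endo and an exo shape, with the carbamoyl group as the reference group. That gives four paths by name: endo meta, exo para, exo meta and endo para.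

What should one expect from the structures alone? The forecaster reasoned that the propyl group would be a weak donor and, probably mistakenly, that it would make C6 the most nucleophilic diene end, which with a donor on C7 is normally C8. It thought that C3 would be the most electrophilic site of the partner. The forecaster expected that both para paths would have barriers below both meta paths. It argued that the endo shape would put the amide carbonyl over the developing diene system and give a small stabilising interaction. The forecaster judged that the endo path would stay ahead of the exo path within each pairing.

The setting, unless another is named: electronic energy, ωB97M-V/def2-TZVP//B3LYP-D3(BJ)/def2-SVP, the gas phase, with a barrier measured from the separated molecules. The blind forecast that the barriers would rise in the order the endo para path, the exo para path, the endo meta path and the exo meta path stays open: the calculation does not settle it: in rising order of the barrier in electronic energy above the separated molecules at ωB97M-V/def2-TZVP//B3LYP-D3(BJ)/def2-SVP in the gas phase: the endo para path, 16.5 kcal/mol, and the endo meta path, 16.6 kcal/mol, and the exo para path, 16.9 kcal/mol, and the exo meta path, 17.3 kcal/mol, about the same.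

Which two paths stand nearest each other? The barrier in electronic energy above the separated molecules at ωB97M-V/def2-TZVP//B3LYP-D3(BJ)/def2-SVP in the gas phase of the endo para path and that of the endo meta path lie 0.1 kcal/mol apart, which counts as about the same. The endo para path and the endo meta path lie too close to name a winner. For all four, the calculation finds a range of 0.8 kcal/mol between the lowest and the highest value of the barrier in electronic energy above the separated molecules at ωB97M-V/def2-TZVP//B3LYP-D3(BJ)/def2-SVP in the gas phase in the series.

What has to be known next is how far the new bonds have come at the saddle point. By bond order is meant the Wiberg bond order in the IAO basis, by charge the IAO charge, at B3LYP-D3(BJ)/def2-SVP. The transition state is early in all four paths. Start with the meta pairing in its endo shape: C6-C3 has covered 42% of the way to its product bond order at the transition state of the endo meta path, and C8-C2 has covered 29% of the way to its product bond order. The exo shape of that pairing comes next: C6-C3 has covered 42% of the way to its product bond order at the transition state of the exo meta path, and C8-C2 has covered 29% of the way to its product bond order. Turning to the para pairing, C6-C2 has covered 27% of the way to its product bond order at the transition state of the endo para path, and C8-C3 has covered 41% of the way to its product bond order. One path remains: C6-C2 has covered 28% of the way to its product bond order at the transition state of the exo para path, and C8-C3 has covered 43% of the way to its product bond order.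

What charges do the two carbons of the partner carry at these saddle points? The optimised structures have C3 with a charge of -0.25 e at the transition state of the endo meta path beside C2 with a charge of -0.20 e. Elsewhere there is C3 with a charge of -0.24 e at the transition state of the exo meta path beside C2 with a charge of -0.21 e. The para pairing has C3 with a charge of -0.24 e at the transition state of the endo para path beside C2 with a charge of -0.21 e. Its exo shape has C3 with a charge of -0.24 e at the transition state of the exo para path beside C2 with a charge of -0.21 e.

Where do the paths end? The endo meta path ends in `CCCC1=CCC[C@H](C(N)=O)C1` and the exo para path in `CCCC1=CC[C@@H](C(N)=O)CC1`. Each of these has a six-membered ring with the propyl chain on its double bond and the carbamoyl group on a saturated ring carbon. What reaction energy goes with each path? In rising order of the reaction energy in electronic energy between the separate, relaxed molecules of the two sides at ωB97M-V/def2-TZVP//B3LYP-D3(BJ)/def2-SVP in the gas phase: the endo para path, -48.0 kcal/mol, and the exo meta path, -48.0 kcal/mol, and the exo para path, -48.0 kcal/mol, and the endo meta path, -47.9 kcal/mol, about the same.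

A sceptic asks for a second reading of the same four barriers. The endo meta path has a barrier on the endo meta path of 9.7 kcal/mol in electronic energy above the separated molecules at B3LYP-D3(BJ)/def2-SVP in the gas phase. The exo para path has a barrier on the exo para path of 10.5 kcal/mol in electronic energy above the separated molecules at B3LYP-D3(BJ)/def2-SVP in the gas phase. The exo meta path has a barrier on the exo meta path of 10.8 kcal/mol in electronic energy above the separated molecules at B3LYP-D3(BJ)/def2-SVP in the gas phase. The endo para path has a barrier on the endo para path of 8.9 kcal/mol in electronic energy above the separated molecules at B3LYP-D3(BJ)/def2-SVP in the gas phase.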